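A: Start with the drawn reactants, `[CH2:3]=[CH:5][CH2:1][C@H:6]([CH:2]=[CH2:4])Oc1ccccc1` and `[CH2:3]=[CH:5][CH2:1][C@@H:6]([CH:2]=[CH2:4])OC(C)(C)C`. In both, C6 is bonded to C1, C2 and an oxygen. The group on C6 is what varies: phenoxy in one member, tert-butoxy in the other.

B: So the change sits on a reacting atom?

A: Yes. C1-C6 breaks and C3-C4 forms, and C1, C5, C3, C4, C2 and C6 are the six reacting atoms. C6-C2 and C1-C5 rise to double bonds, and C2-C4 and C3-C5 drop to single bonds. The oxygen is bonded to C6 and stands outside the six reacting atoms.

B: What would one expect from the structures alone?

A: The forecaster reasoned that C6 would gain conjugation with the oxygen lone pairs at the transition state. It thought that freely available lone pairs would help loosen C1-C6. The forecaster expected the tert-butoxy oxygen to offer such lone pairs. It expected the phenoxy oxygen to help less, because the ring would share its lone pairs. The forecaster concluded that the tert-butoxy member would have the lower barrier, and it also guessed the size of that gap.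

B: Then the energies.

A: Unless something else is named, an energy here is an electronic energy at ωB97M-V/def2-TZVP on geometries from B3LYP-D3(BJ)/def2-SVP in the gas phase, and a barrier is counted from the reactant at its lowest located minimum. On the order of the two members, the blind forecast that the tert-butoxy member would have the lower barrier holds: the barrier in electronic energy above the reactant at its lowest located minimum at ωB97M-V/def2-TZVP//B3LYP-D3(BJ)/def2-SVP in the gas phase for the tert-butoxy member, 37.9 kcal/mol, is lower than that for the phenoxy member, 39.0 kcal/mol. The blind forecast of 1.5 kcal/mol for the gap by which the tert-butoxy member would lie below the other, both barriers taken in electronic energy above the reactant at its lowest located minimum at ωB97M-V/def2-TZVP//B3LYP-D3(BJ)/def2-SVP in the gas phase, came out 0.4 kcal/mol too large, which counts as a hit.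

B: And stated from one member to the other?

A: In the calculation, the barrier in electronic energy above the reactant at its lowest located minimum at ωB97M-V/def2-TZVP//B3LYP-D3(BJ)/def2-SVP in the gas phase of the tert-butoxy member lies 1.1 kcal/mol below that of the phenoxy member.

B: Now each transition state. The group stands on C6. C1-C6 is the bond to ask about, then C3-C4. How far has each come?

A: Bond orders are Wiberg bond orders in the IAO basis, at B3LYP-D3(BJ)/def2-SVP. Across the pair, the two members are about the same in the mean share of their change in bond order that the two forming and breaking bonds have made, the share of its change in bond order that C3-C4 has made, the share of its change in bond order that C1-C6 has made and the synchronicity, all at the transition state.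

B: And the place of each saddle point along the path?

A: The transition state is central in both members.

B: Where does each step end?

A: The phenoxy member comes to a reaction energy of -1.2 kcal/mol in electronic energy between the separate, relaxed molecules of the two sides at ωB97M-V/def2-TZVP//B3LYP-D3(BJ)/def2-SVP in the gas phase for the phenoxy member. The tert-butoxy member comes to a reaction energy of -2.2 kcal/mol in electronic energy between the separate, relaxed molecules of the two sides at ωB97M-V/def2-TZVP//B3LYP-D3(BJ)/def2-SVP in the gas phase for the tert-butoxy member.

B: How far does the gap between the barriers hang on the method?

A: The barrier in electronic energy above the reactant at its lowest located minimum at B3LYP-D3(BJ)/def2-SVP in the gas phase for the phenoxy member, 31.8 kcal/mol, and that for the tert-butoxy member, 31.1 kcal/mol, are about the same.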